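Let us start with what sits around the reacting atoms, and put the whole step on the board: `Clc1ccccc1[N:7]=[N+:2]=[N-:6].C1C[CH:9]=[CH:4]O1>>Clc1ccccc1[N:7]1[N:2]=[N:6][C@@H:9]2CCO[C@H:4]12`. On the left partner, N7 carries the aryl ring, and a chlorine stands on the ring carbon next to the one bonded to N7. N2 is the central nitrogen of the chain with the formal plus charge, and N6 is the terminal nitrogen with the formal minus charge. The right partner is a five-membered ring. C4 is bonded to the ring oxygen, C9 is bonded to a ring methylene, and the double bond joins C4 and C9.

As drawn, from left to right, this step is a 1,3-dipolar cycloaddition of an azide to an alkene.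

As drawn, N7-C4 and N6-C9 are the two new bonds, and the ring they close holds N7, N2, N6, C9 and C4. C4-C9 drops to a single bond, and so does N7-N2.

What should all this cost? The forecaster reasoned that the ring oxygen would polarise the double bond. It reasoned that this polarity would suit the two ends of the azide and should ease the climb. It thought the chlorophenyl group would reinforce that effect. Even so, the forecaster argued that the linear azide would have to bend and that N7 would give up some conjugation, so the step should still be slow. For the overall energy, the forecaster expected two new sigma bonds to pay for the lost pi bond and the cumulated azide, so the step should run clearly downhill. The forecaster also expected the fused rings of the product to give some of that back.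

We turn to the calculation. Here the level is ωB97M-V/def2-TZVP//B3LYP-D3(BJ)/def2-SVP in the gas phase, energies are told in electronic energy and a barrier is measured from the separated molecules, save where something else is named. For this ring closure the calculation gives a barrier of 14.7 kcal/mol above the separated molecules, in electronic energy at ωB97M-V/def2-TZVP//B3LYP-D3(BJ)/def2-SVP in the gas phase. The blind forecast of 22.0 kcal/mol for the barrier in electronic energy above the separated molecules at ωB97M-V/def2-TZVP//B3LYP-D3(BJ)/def2-SVP in the gas phase turned out 7.3 kcal/mol too high.

Now we keep the same saddle point and ask what other levels make of it. Keeping the structures of the saddle point and of the minima on both sides as B3LYP-D3(BJ)/def2-SVP gave them, the barrier in electronic energy above the separated molecules in the gas phase is 8.5 kcal/mol at B3LYP-D3(BJ)/def2-SVP, 14.0 kcal/mol at M06-2X/6-311+G(d,p), 8.5 kcal/mol at PBE0-D3(BJ)/def2-SVP, 16.4 kcal/mol at ωB97X-D/def2-TZVP and 14.7 kcal/mol at ωB97M-V/def2-TZVP. We write the differences from the geometry's own level on the board one at a time. Set against B3LYP-D3(BJ)/def2-SVP, M06-2X/6-311+G(d,p)//B3LYP-D3(BJ)/def2-SVP raises the barrier, counted from the separated molecules, by 5.5 kcal/mol; both barriers are in electronic energy in the gas phase. Next on the board, set against B3LYP-D3(BJ)/def2-SVP, PBE0-D3(BJ)/def2-SVP//B3LYP-D3(BJ)/def2-SVP moves the barrier, counted from the separated molecules, by 0.0 kcal/mol: the two values count as about the same; both barriers are in electronic energy in the gas phase. The third entry reads across the same way: set against B3LYP-D3(BJ)/def2-SVP, ωB97X-D/def2-TZVP//B3LYP-D3(BJ)/def2-SVP raises the barrier, counted from the separated molecules, by 7.9 kcal/mol; both barriers are in electronic energy in the gas phase.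

Past the saddle point stands the fused product, `Clc1ccccc1N1N=N[C@@H]2CCO[C@@H]21`. The step shows a reaction energy of -31.4 kcal/mol between the minima at the two ends of the path, in electronic energy at ωB97M-V/def2-TZVP//B3LYP-D3(BJ)/def2-SVP in the gas phase. It carries a reaction energy of -25.8 kcal/mol between the minima at the two ends of the path, in electronic energy at B3LYP-D3(BJ)/def2-SVP in the gas phase. It also has a reaction energy of -38.5 kcal/mol between the separate, relaxed molecules of the two sides, in electronic energy at ωB97M-V/def2-TZVP//B3LYP-D3(BJ)/def2-SVP in the gas phase. The blind forecast of -27.0 kcal/mol for the reaction energy in electronic energy between the separate, relaxed molecules of the two sides at ωB97M-V/def2-TZVP//B3LYP-D3(BJ)/def2-SVP in the gas phase turned out 11.5 kcal/mol too high.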